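`[CH:8]#[N+:5][CH2-:9].CC(C)(Br)[CH:2]=[O:4]`

Two bonds have to form, C8-C2 and C9-O4, and I read them off the drawn reaction: `[CH:8]#[N+:5][CH2-:9].CC(C)(Br)[CH:2]=[O:4]>>CC(C)(Br)[C@@H:2]1[CH:8]=[N:5][CH2:9][O:4]1`. The step drawn here, read from left to right, is a 1,3-dipolar cycloaddition of a nitrile ylide to a carbonyl group. Partner A is `[CH:8]#[N+:5][CH2-:9]`, which bears N5, C8 and C9, and partner B is `CC(C)(Br)[CH:2]=[O:4]`, which bears C2 and O4.

I go through the structures atom by atom. C2 is the aldehyde carbon. It carries one hydrogen, O4 and a neighbouring carbon with a bromine and two methyl groups. C8 carries one hydrogen and is triply bonded to N5. C9 is the methylene end with the formal negative charge, and N5 holds the formal positive charge. C2-O4 drops to a single bond. The carbon-nitrogen triple bond of partner A ends as a double bond. Nothing drawn breaks outright. The product is a ring of five atoms.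

So I have questions. Do the two new bonds grow in a single event? Which one moves first? How far has each come at the saddle point? Which partner hands charge to the other? How high is the climb? I take them in turn.

The shape of the path comes first. The path has a single stage. I fix my terms now: bond orders are Wiberg bond orders in the IAO basis and charges are IAO charges, at B3LYP-D3(BJ)/def2-SVP. Next, the sequence. Along the path C8-C2 changes before C9-O4.

Now the saddle point itself. The optimised structure has 2.08 Å for C8-C2 and 2.58 Å for C9-O4 at the transition state, with a single imaginary frequency of 253i cm-1. For scale, the finished ring has C8-C2 at 1.52 Å at the product end of the path and C9-O4 at 1.43 Å.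

How far has each bond come? I find a C8-C2 bond order of 0.38 at the transition state and a C9-O4 bond order of 0.14. C8-C2 has covered 34% of the way to its product bond order, and C9-O4 has covered 12% of the way to its product bond order. The bonds of the starting molecules come next. The calculation has a C2-O4 bond order of 1.61, beside an N5-C9 bond order of 1.61.

Where on the path does this point lie? The two forming bonds have made 23% of their change in bond order on average. This is an early transition state.

Now the direction of electron flow. The gap from the HOMO of partner A to the LUMO of partner B at B3LYP-D3(BJ)/def2-SVP, 4.2 eV, is smaller than the gap from the HOMO of partner B to the LUMO of partner A at B3LYP-D3(BJ)/def2-SVP, 6.9 eV. Does the charge go that way? Partner A has given up 0.29 e of charge at the transition state, and partner B has taken up 0.29 e of charge at the transition state. I check the carbonyl oxygen as well, and set -0.40 e on O4 at the reactant end of the path beside -0.51 e on O4 at the transition state.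

Last, the energies. Energies are given in free energy (harmonic, 1 atm) at ωB97M-V/def2-TZVP//B3LYP-D3(BJ)/def2-SVP in the gas phase, unless something else is named, and a barrier is counted from the separated molecules. For the climb, the calculation gives a barrier in free energy (harmonic, 1 atm) above the separated molecules at ωB97M-V/def2-TZVP//B3LYP-D3(BJ)/def2-SVP in the gas phase that comes to 12.1 kcal/mol. And where does the step end? With the ring closed, I arrive at a reaction energy in free energy (harmonic, 1 atm) between the separate, relaxed molecules of the two sides at ωB97M-V/def2-TZVP//B3LYP-D3(BJ)/def2-SVP in the gas phase that comes to -43.8 kcal/mol.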